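`C[C@H:3]1[CH2:9][C:6](Oc2ccccc2)=[N:7]1`

Which bonds change in this step, and what should I allow for on its barrier from one kind of calculation to another?

The bonds to be made and broken all lie among C3, C6, N7 and C9 in `C[C@H:3]1[CH2:9][C:6](Oc2ccccc2)=[N:7]1>>C/[CH:3]=[N:7]/[C:6](Oc1ccccc1)=[CH2:9]`. The step drawn here, read from left to right, is a four-electron ring opening of a 1-azetine.

Take the left side slowly. It is a four-membered ring of C3, C9, C6 and N7, with C3 joined to C9, C9 to C6, C6 to N7, and N7 back to C3. Three of those ring bonds are drawn single, and C6-N7 is the one drawn double. Now the substituents. C3 carries a methyl group and one hydrogen, and it is the stereocentre of the molecule. C9 is a methylene carbon with two hydrogens. C6 carries a phenoxy group, bound through its oxygen, and N7 carries nothing beyond its two ring neighbours.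

Now the changes. One bond has to break: C9-C3, the ring bond between the methylene carbon and the carbon with the methyl group. No pair of atoms that stands apart in the reactant becomes bonded, and the other three changes are changes of order on bonds already present. C9-C6 rises to a double bond. N7-C3 rises to a double bond. C6-N7 drops to a single bond.

The product is an open chain. C9 ends as a terminal methylene, the stereocentre at C3 is gone, and the methyl group and C6 are drawn trans across the new double bond at N7. The phenoxy group stays on C6, and the phenyl ring carries none of the changes.

Geometries from B3LYP-D3(BJ)/def2-SVP; on them electronic energies in the gas phase, barriers from the reactant at its lowest located minimum. -0.4 kcal/mol: by so much this step's barrier moves from B3LYP/def2-SVP, 34.2 kcal/mol, to B3LYP-D3(BJ)/def2-SVP, 33.8 kcal/mol. Among the 328 steps of its class computed alike the median move is -0.3 kcal/mol; between -1.3 kcal/mol and +0.3 kcal/mol lie eight of ten: this step lies inside that span. Between B3LYP/def2-SVP and B3LYP-D3(BJ)/def2-SVP the class's median move is small, -0.3 kcal/mol: on a next step of this class computed alike it is the allowance that counts: 1.0 kcal/mol around the barrier at B3LYP/def2-SVP with the median added, as in eight of ten or more of these steps. For this step too the sum came within the allowance: 33.9 kcal/mol, 0.1 kcal/mol from its barrier at B3LYP-D3(BJ)/def2-SVP.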